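Notes to self, reading the structures. In `COC(OC)[C@H:2]1[O:5][C:9](=O)[C:4]1(C)C`, C2 carries one hydrogen and a dimethoxymethyl group, and C4 carries two methyl groups and no hydrogen. C9 is the carbonyl carbon: it holds its exocyclic oxygen and is bonded to O5 and C4. O5 links C2 and C9. The whole step as drawn: `COC(OC)[C@H:2]1[O:5][C:9](=O)[C:4]1(C)C>>COC(OC)[CH:2]=[C:4](C)C.O=[C:9]=[O:5]`. As drawn, from left to right, this step is a loss of carbon dioxide from a beta-lactone ([2+2] cycloreversion to an alkene).

The reactant is one molecule with a four-membered ring: one oxygen and three carbons. The carbon of the dimethoxymethyl group stands outside that ring, bonded to C2, to two methoxy oxygens and to a hydrogen. C2 is the one stereocentre marked in the drawing.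

Two bonds break, C4-C9 and C2-O5. These two lie on opposite sides of the ring and share no atom. The other two ring bonds stay: C4-C2 rises to a double bond, and O5-C9 rises to a double bond. So the ring comes apart into two fragments, one holding C2 and C4, the other holding C9, O5 and the exocyclic oxygen. The methyl groups and the methoxy groups keep all their bonds.

What is new in `COC([CH:2]=[C:4](C)C)OC` is the double bond between C2 and C4: C2 now bears a hydrogen and the dimethoxymethyl group with no stereocentre marked, and C4 bears the two methyl groups. In `O=[C:9]=[O:5]`, C9 now bears two doubly bonded oxygens, and O5 is one of them.

Both barriers count from the reactant at its lowest located minimum, at B3LYP-D3(BJ)/def2-SVP in the gas phase, with geometries and harmonic frequencies of that level; in this class one molecule passes through the saddle point. The energy that vibrations keep at absolute zero, the zero-point energy, differs between starting point and saddle point: that difference is added. This reaction's barrier: 40.3 kcal/mol in electronic energy, 37.7 kcal/mol with zero-point energy; the correction is -2.6 kcal/mol. In the 170 reactions counted for this class the median correction is -2.4 kcal/mol, four in five from -2.8 kcal/mol to -2.0 kcal/mol. What to try on a further reaction of the class: take off 2.4 kcal/mol, allow a margin of 0.4 kcal/mol; at least four cases in five stayed inside that. Here: 37.9 kcal/mol with the median correction, 37.7 kcal/mol by the calculation: 0.2 kcal/mol apart, inside the margin.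

How often such an estimate holds was counted on some computed cases of the class; for further cases it may hold less often.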